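`C[C:8]1=[C:1](c2ccc(F)cc2)[CH2:2][O:5][S@@:4](=O)[CH2:9]1`

Question: which bonds does this step break, which bonds change between single and double, and what stands at the reacting atoms?

A methyl group sits on C8 and a para-fluorophenyl group on C1. C8 is bonded to the methylene carbon C9, which carries sulfur S4, and C1 is bonded to the methylene carbon C2, which carries oxygen O5. The step as drawn is `C[C:8]1=[C:1](c2ccc(F)cc2)[CH2:2][O:5][S@@:4](=O)[CH2:9]1>>C[C:8]([C:1](c1ccc(F)cc1)=[CH2:2])=[CH2:9].O=[S:4]=[O:5]`. As drawn, from left to right, this step is a retro-hetero-Diels-Alder loss of sulfur dioxide from a sultine to a diene.

The left side is one molecule, the sultine, with a ring of six atoms: C8, C1, C2, O5, S4 and C9. The double bond of this ring is C8-C1. S4 carries one further oxygen outside the ring, drawn doubly bonded, and S4 is drawn as a stereocentre. The right side holds two molecules. One is the open-chain diene, whose four-carbon chain runs C9, C8, C1, C2 and has a methylene end at C9 and another at C2. The other is sulfur dioxide, made up of S4, O5 and the further oxygen.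

Two bonds break: C9-S4 and C2-O5. No two atoms that stand apart in the sultine are bonded on the product side. C9-C8 rises to a double bond, and C1-C2 rises to a double bond, while C8-C1 drops to a single bond. O5-S4 rises to a double bond, and S4 then carries two doubly bonded oxygens.

Both levels are run on one set of geometries, from B3LYP-D3(BJ)/def2-SVP; each reaction energy is taken between the separate, relaxed molecules of the two sides; the energies are electronic, in the gas phase. From M06-2X/def2-TZVP to ωB97M-V/def2-TZVP this step's reaction energy goes from 12.4 kcal/mol to 10.4 kcal/mol; the shift is -2.0 kcal/mol. Among the 326 steps counted for this class, the median shift is -2.0 kcal/mol, with eight of ten between -2.5 kcal/mol and -1.1 kcal/mol; this step, one of those counted, lies inside that span. As to a further step of the class, the reaction energy at ωB97M-V/def2-TZVP is estimated as the one at M06-2X/def2-TZVP less 2.0 kcal/mol, usually to within 0.9 kcal/mol, as far as that span reaches from the median; what the margin covers is the shift's spread among the counted steps, not the error of either level. Worked on this step, 12.4 kcal/mol less 2.0 kcal/mol makes 10.4 kcal/mol: the value at ωB97M-V/def2-TZVP, to the tenth.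

How often such an estimate holds was counted on some computed cases of the class; for further cases it may hold less often.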